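I start with the anion as drawn: `C[C:1](=O)[O:4][N-:5][C:9](=[O:6])[C:8]1(c2ccc([N+](=O)[O-])cc2)CC1`. N5 carries the negative charge. N5 has two neighbours. One is O4, which bears the acetyl carbon C1. The other is the carbonyl carbon C9, double-bonded to O6. C9 is joined to C8. C8 sits in a cyclopropane ring and also bears a nitrophenyl group.

Now I write the whole step: `C[C:1](=O)[O:4][N-:5][C:9](=[O:6])[C:8]1(c2ccc([N+](=O)[O-])cc2)CC1>>C[C:1](=O)[O-:4].O=[N+]([O-])c1ccc([C:8]2([N:5]=[C:9]=[O:6])CC2)cc1`. The step drawn here, read from left to right, is a Lossen rearrangement of an O-acyl hydroxamate anion to an isocyanate and a carboxylate ion.

I list what has to change. C8-N5 forms. C8-C9 breaks. N5-O4 breaks. C9-N5 rises to a double bond. So C8 moves from C9 to N5, and O4 leaves with the acetyl group as the carboxylate.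

That leaves open questions. How long are the three bonds at the saddle point? Which has come furthest? Where does it lie between the two ends? Does O4 take up charge on the way? How high is the climb?

I begin with the bonds that must break, where the reactant has a C8-C9 distance of 1.53 Å at the reactant end of the path and an N5-O4 distance of 1.45 Å. At the saddle point I find 2.00 Å for C8-N5 and 1.70 Å for C8-C9 and 2.15 Å for N5-O4 at the transition state. The new bond ends with a C8-N5 distance of 1.41 Å at the product end of the path. I also note the shape: the path runs in one stage.

Lengths alone do not compare unlike bonds, so I need one yardstick: the bond orders are of Wiberg's kind, in the IAO basis and the charges are IAO charges, at B3LYP-D3(BJ)/ma-def2-SVP (with p functions on hydrogen). I take the oxygen end now. N5-O4 stands at 72% of its change in bond order at the transition state. For the two bonds at C8, C8-N5 stands at 30% of its change in bond order and C8-C9 stands at 39% of its change in bond order. I set the two breaking bonds side by side: the bond order of C8-C9 at the transition state, 0.57, is larger than that of N5-O4, 0.25. As for the sequence, along the path C8-N5 lags behind N5-O4, and along the path N5-O4 changes before C8-C9. I place the saddle point next. On average the three forming and breaking bonds stand at 47% of their change in bond order at the transition state, and this is a central transition state.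

Now the charge. I read -0.28 e on O4 at the reactant end of the path and -0.39 e on N5. Then I read -0.58 e on O4 at the transition state and -0.29 e on N5.

I turn to energies. The setting, unless another is named: free energy (low modes after Grimme, 1 M), PBE0-D3(BJ)/def2-TZVP//B3LYP-D3(BJ)/ma-def2-SVP (with p functions on hydrogen), a conductor-like polarizable continuum model of water, with a barrier measured from the reactant at its lowest located minimum; the geometries were optimised in that medium too. The calculation gives a barrier of 24.4 kcal/mol at PBE0-D3(BJ)/def2-TZVP//B3LYP-D3(BJ)/ma-def2-SVP (with p functions on hydrogen) in a conductor-like polarizable continuum model of water, in free energy (low modes after Grimme, 1 M), above the reactant at its lowest located minimum. Where does the step end? It ends with a -39.0 kcal/mol reaction energy at PBE0-D3(BJ)/def2-TZVP//B3LYP-D3(BJ)/ma-def2-SVP (with p functions on hydrogen) in a conductor-like polarizable continuum model of water, in free energy (low modes after Grimme, 1 M), between the separate, relaxed molecules of the two sides.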